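`COC[NH2+:4][BH3-:6].C[C:7](C)=[N:3]CC#N`

The bonds we have to make are H4-N3 and H6-C7, and the bonds we have to break are H4-N4 and B6-H6; the step on our board is `COC[NH2+:4][BH3-:6].C[C:7](C)=[N:3]CC#N>>COC[NH:4][BH2:6].C[CH:7](C)[NH:3]CC#N`. As drawn, from left to right, this step is a transfer of two hydrogens from an amine borane to an imine.

Let us read the left side slowly. B6 is bonded to N4. B6 carries three hydrogens, H6 among them, and a formal negative charge. N4 carries two hydrogens, H4 among them, a formal positive charge and the methoxymethyl group. In the partner, C7 carries two methyl groups and a double bond to N3, and N3 carries the cyanomethyl group.

Now the right side. N4 keeps one hydrogen and B6 keeps two, while C7 holds the former H6 and N3 holds the former H4. C7-N3 drops to a single bond. The methoxymethyl group stays on N4, the cyanomethyl group stays on N3, and both methyl groups stay on C7. The amine borane gives up two hydrogens and the imine takes up two, so N3, N4, B6 and C7 are the heavy atoms we keep our eyes on.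

Two conventions go on the board here. For the numbers, unless something else is named, an energy here is an electronic energy at B3LYP-D3(BJ)/def2-SVP in the gas phase and a barrier is counted from the complex of the two partners. For the bonds, bond orders are Wiberg bond orders in the IAO basis and charges are IAO charges.

We look at H4 and H6, each with its old and its new neighbour, and at 1% of the stretch of the path in which the bonds change, the electronic energy at B3LYP-D3(BJ)/def2-SVP in the gas phase is 7.6 kcal/mol above the complex of the two partners, with H4-N3 at 1.70 Å (bond order 0.14), H6-C7 at 2.04 Å (0.05), H4-N4 at 1.05 Å (0.76), B6-H6 at 1.22 Å (0.91). N3 is the atom that has to take up H4, and C7 is the atom that has to take up H6.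

Where on this stretch does the transition state lie? The transition state comes at 33% of the stretch of the path in which the bonds change. How high is it? The calculation gives a barrier of 15.6 kcal/mol at B3LYP-D3(BJ)/def2-SVP in the gas phase, in electronic energy, above the complex of the two partners. Beside it we write a barrier of 20.2 kcal/mol at ωB97M-V/def2-TZVP//B3LYP-D3(BJ)/def2-SVP in the gas phase, in electronic energy, above the complex of the two partners.

How far have the four bonds come at that point? The four forming and breaking bonds have made 37% of their change in bond order at the transition state, on average: by that measure (under 40% early, over 60% late) it is early; where it lies on the way, in per cent of the stretch, is another measure.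

Do they change together or one after the other? Along the path H4-N3 and H6-C7 change together, and along the path H4-N3 and H4-N4 change together. And what about B6-H6, the bond that holds boron? B6-H6 has made half of its change by 37% of the stretch of the path in which the bonds change. The path runs in one stage.

Next we look at H4-N4 and B6-H6 once more, and at 77% of the stretch of the path in which the bonds change, the electronic energy at B3LYP-D3(BJ)/def2-SVP in the gas phase is 12.7 kcal/mol below the complex of the two partners, with H4-N3 at 1.02 Å (bond order 0.87), H6-C7 at 1.12 Å (0.82), H4-N4 at 2.02 Å (0.04), B6-H6 at 1.75 Å (0.11).

The point at 77% of that stretch is not the path's end: its energy stands 12.9 kcal/mol above the minimum at the product end of the path. The calculation assigns the step a reaction energy of -25.6 kcal/mol at B3LYP-D3(BJ)/def2-SVP in the gas phase, in electronic energy, between the minima at the two ends of the path.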